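Student: How close did a forecast made from the structures alone come to the calculation for this step?

Tutor: Begin with what the forecaster could see, and what not. It had the structures, the bonds that change, the level and the medium, and it had no number of the calculation. Here is the step as drawn: `C/[CH:9]=[CH:2]/[CH2:7][O:12][c:8]1[cH:3][cH:11][c:6](-c2ncco2)[cH:1][cH:10]1>>C[C@H:9]([CH:2]=[CH2:7])[C@H:3]1[C:8](=[O:12])[CH:10]=[CH:1][C:6](c2ncco2)=[CH:11]1`.

As drawn, from left to right, this step is a Claisen-type [3,3]-sigmatropic rearrangement of an allyl vinyl or allyl aryl ether, sulfide or amine.

Read the labels with me. O12 links the ring carbon C8 to C7, the methylene end of a chain of four carbons. That chain has its double bond between C2 and C9, and C9 bears a methyl group. C3 is a ring carbon next to C8, and an oxazole ring hangs on C6, across the six-membered ring from C8. In the product C3 holds one hydrogen and the chain, joined through C9, while O12 sits on C8 as a carbonyl oxygen. So O12-C7 breaks and C3-C9 forms. C8-O12 rises to a double bond, C7-C2 rises to a double bond, and C2-C9 drops to a single bond.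

Now the forecaster's reasoning. The forecaster expected a barrier above that of a simple aliphatic allyl vinyl ether because the benzene ring would be given up in the dienone. The methyl group on C9 should add a little to that barrier by loosening the forming bond. The forecaster judged that the oxazole could trim it slightly at most. From all this the forecaster inferred a single figure for the barrier.

For the geometry, the forecaster expected C3-C9 to be still long at the saddle point, somewhat longer because of the methyl group on C9. It expected O12-C7 to be well stretched but present. The forecaster concluded that the reorganisation of the bonds would stand roughly midway between reactant and product, which would make the transition state central.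

Now the calculation, and first the energy. The setting, unless another is named: electronic energy, ωB97M-V/def2-TZVP//B3LYP-D3(BJ)/def2-SVP, the gas phase, with a barrier measured from the minimum at the reactant end of the path. The two ends of the path are set apart by a reaction energy that comes to 14.4 kcal/mol in electronic energy between the minima at the two ends of the path at ωB97M-V/def2-TZVP//B3LYP-D3(BJ)/def2-SVP in the gas phase. For the climb itself the calculation gives a barrier of 40.1 kcal/mol in electronic energy above the minimum at the reactant end of the path at ωB97M-V/def2-TZVP//B3LYP-D3(BJ)/def2-SVP in the gas phase. The blind forecast of 32.0 kcal/mol for the barrier in electronic energy above the minimum at the reactant end of the path at ωB97M-V/def2-TZVP//B3LYP-D3(BJ)/def2-SVP in the gas phase proved 8.1 kcal/mol too low.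

Next comes the geometry. At the saddle point O12, C8, C3, C9, C2 and C7 form a ring of six atoms, and its shape is a chair. Take the new bond, with C3-C9 measuring 1.58 Å at the product end of the path. The optimised saddle point has C3-C9 measuring 2.24 Å at the transition state. The forecast of 2.25 Å for C3-C9 proved 0.01 Å too long, which counts as a hit.

Turn to the bond that breaks, which starts out with O12-C7 measuring 1.42 Å at the reactant end of the path. The same saddle point has O12-C7 measuring 2.25 Å at the transition state. The forecast of 1.95 Å for O12-C7 proved 0.30 Å too short.

One question remains: where on the path does the saddle point stand? By bond order is meant the Wiberg bond order in the IAO basis, by charge the IAO charge, at B3LYP-D3(BJ)/def2-SVP. The two bonds we have just followed show a C3-C9 bond order of 0.35 at the transition state and an O12-C7 bond order of 0.22. Around the rest of the ring of six, the saddle point has a C8-O12 bond order of 1.50, a C3-C8 bond order of 1.15 and a C7-C2 bond order of 1.58. Then comes a C2-C9 bond order of 1.36. In the ring that carries the oxazole, the same structure has a C3-C11 bond order of 1.29, a C11-C6 bond order of 1.48 and a C1-C10 bond order of 1.63.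

Measured as progress, C3-C9 has covered 38% of the way to its product bond order, and O12-C7 has covered 77% of the way to its product bond order. Along the path O12-C7 changes before C3-C9, and along the path the bonds change in one stage. The two forming and breaking bonds have made 57% of their change in bond order on average at the transition state. The blind forecast that the transition state would be central holds: the saddle point is central.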